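Which groups sit at the reacting atoms? In the alkyne `OC[C:8]#[CH:5]`, the inner carbon C8 bears a hydroxymethyl group and the terminal carbon C5 bears one hydrogen. In `C[S:9][OH:3]`, sulfur S9 bears a methyl group and O3, and O3 bears H3.

What becomes of the two molecules? The step as drawn is `OC[C:8]#[CH:5].C[S:9][OH:3]>>C[S@:9](/[CH:5]=[CH:8]/CO)=[O:3]`.

As drawn, from left to right, this step is a syn addition of a sulfenic acid to an alkyne over five centres, giving the vinyl sulfoxide.

Which bonds change? Two bonds form: C5-S9 joins the terminal carbon to sulfur, and C8-H3 places on the inner carbon the hydrogen that O3 held. O3-H3 breaks. C8-C5, drawn triple in the alkyne, is drawn double in the product.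

What is new in the product? C5 now bears sulfur, C8 now bears the former H3 beside its hydroxymethyl group, and sulfur bears a double bond to O3 in place of the single one.

Harmonic frequencies, geometries and energies all come from B3LYP-D3(BJ)/def2-SVP; ideal gases, 1 atm each, 298.15 K; both barriers are heights above the separated molecules; throughout this class two molecules meet at the saddle point. To the electronic barrier are added the changes in zero-point energy and thermal enthalpy and the entropy term, which is minus the temperature times the change in entropy.

In free energy the barrier of this step reads 18.5 kcal/mol, in electronic energy 7.5 kcal/mol: they differ by the correction, +11.0 kcal/mol. +12.7 kcal/mol is the entropy term by itself: where two molecules moved and turned freely, one unit does so at the saddle point, and the rest has become vibration.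

+10.7 kcal/mol is the median correction over 338 of the class's steps, and +9.4 kcal/mol to +12.2 kcal/mol holds four in five of them; the step told here lies inside that range. For a further step of the class: its electronic barrier plus 10.7 kcal/mol, margin 1.5 kcal/mol: enough in at least four of five counted steps. On this step the rule predicts 18.2 kcal/mol, the calculation finds 18.5 kcal/mol, 0.3 kcal/mol away, inside the margin.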